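`COC[C@@H:9]1[CH:2]=[CH:3][CH2:6][O:4][S@:8]1=O>>COC/[CH:9]=[CH:2]/[CH:3]=[CH2:6].O=[S:8]=[O:4]`

`O=C(C(F)(F)F)[C@@H:9]1[CH:2]=[CH:3][CH2:6][O:4][S@:8]1=O>>O=C(C(F)(F)F)/[CH:9]=[CH:2]/[CH:3]=[CH2:6].O=[S:8]=[O:4]`

The pair shown is made of two reactions of a single class: from left to right as drawn, a retro-hetero-Diels-Alder loss of sulfur dioxide from a sultine to a diene each time.

One group differs between the two: on C9 the methoxymethyl member has a methoxymethyl group, the trifluoroacetyl member a trifluoroacetyl group. Left-hand side of each reaction: one molecule, a six-membered ring running C9, C2, C3, C6, O4, S8, with a double bond at C2-C3 and a further oxygen double-bonded to S8. Right-hand side of each: two molecules, an open-chain diene on C9, C2, C3 and C6, and sulfur dioxide, built from S8, O4 and that further oxygen. The bond changes are identical in both members. C9-S8 breaks and C6-O4 breaks, which opens the ring. C9-C2 rises to a double bond, C3-C6 rises to a double bond, and C2-C3 drops to a single bond. O4-S8 rises to a double bond. Note for later: the varied group sits directly on an atom whose bonds change. C9 is the ring carbon bonded to S8 on the left and a terminal carbon of the diene on the right. The atom bonded to C9 is a methylene carbon bearing the methoxy oxygen in the methoxymethyl member, and a carbonyl carbon bearing the trifluoromethyl group in the trifluoroacetyl member.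

Both reaction energies are defined alike: the difference between the separate, relaxed molecules of the two sides, with the left-hand side subtracted; the level B3LYP-D3(BJ)/def2-SVP and the gas phase are common to the four reaction energies; two reaction energies within 1.0 kcal/mol of each other are too close to call; otherwise the more negative one is named as the lower; structures are not part of the comparison: reactants and products are those of B3LYP-D3(BJ)/def2-SVP, and so are the harmonic frequencies; the conditions behind a free energy are an ideal gas at 1 atm for each molecule, and 298.15 K; where one molecule becomes two, vibration is traded for the free motion of a further molecule, and the entropy so gained puts the reaction energy in free energy below the electronic one.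

In electronic energy, 15.2 kcal/mol is computed as the reaction energy of the methoxymethyl member, 7.4 kcal/mol as that of the trifluoroacetyl member; the difference comes to 7.8 kcal/mol, and the lower value belongs to the trifluoroacetyl member.

In free energy the reaction energy of the methoxymethyl member is -1.7 kcal/mol and that of the trifluoroacetyl member -9.1 kcal/mol; the two differ by 7.4 kcal/mol, with the trifluoroacetyl member the lower.

The trifluoroacetyl member's reaction energy less the methoxymethyl member's equals the energy of an exchange on paper, in which the trifluoroacetyl member's reaction runs forwards and the methoxymethyl member's backwards.

As the kind of energy changes, the methoxymethyl member's reaction energy shifts by -16.9 kcal/mol, the trifluoroacetyl member's by -16.5 kcal/mol: the difference goes from -7.8 kcal/mol to -7.4 kcal/mol, a change of 0.4 kcal/mol.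

The count for this class covers 240 pairs built from 221 reactions: by size, reaction energies shift by 16.3 kcal/mol in the median and differences change by 0.4 kcal/mol; eight in ten differences change by no more than 0.7 kcal/mol; ranking is possible in electronic energy for 132 pairs: in free energy the ranking comes out the same in 121, opposite in none, too close to call in 11; this pair was itself counted.

Given a further pair from this class, the difference in electronic energy is kept as the estimate in free energy, with 0.7 kcal/mol either way covering eight cases out of ten; the lower member stays the lower in 121 of 132 pairs that can be ranked; single reaction energies are shifted at least twice as much, 16.3 kcal/mol against 0.4 kcal/mol in the median; whether the harmonic treatment is right in itself, these counts do not say.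

Held against that rule, this pair's difference changes by 0.4 kcal/mol, within the rule's 0.7 kcal/mol; in electronic energy as in free energy, the lower reaction energy belongs to the trifluoroacetyl member.

How often such an estimate holds was counted on some computed cases of the class; for further cases it may hold less often.

Oxidised sulfur needs a larger basis than def2-SVP. With the geometries unchanged, a better level, ωB97M-V/def2-TZVP, gives electronic reaction energies of +8.7 kcal/mol for the methoxymethyl member and +1.0 kcal/mol for the trifluoroacetyl member.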